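In `c1ccc([C@H:7]([O:1][CH:4]=[CH2:9])[CH:8]=[CH2:2])nc1` the carbon C7 carries three groups besides its hydrogen: a pyridyl ring attached next to the ring nitrogen, the ether oxygen O1, and the vinyl group made of C8 and C2. On the other side of O1 stands a second vinyl unit, C4 and C9. The chain that runs from C9 through C4, O1, C7 and C8 to C2 is therefore an allyl vinyl ether with a heteroaryl substituent at the carbon next to oxygen. The product, `c1ccc(/[CH:7]=[CH:8]/[CH2:2][CH2:9][CH:4]=[O:1])nc1`, is an open-chain aldehyde whose alkene is attached directly to the pyridyl ring.

Comparing the two drawings gives the changes. C9-C2 forms between the two terminal methylene carbons. O1-C7 breaks. C4-O1 rises to a double bond and becomes the aldehyde carbonyl, while C7-C8 rises to a double bond beside the pyridyl ring. C9-C4 drops to a single bond, as does C8-C2. In the located transition state the reacting atoms make up a ring of six atoms in a boat shape.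

How high does this saddle point lie, and against what is that height to be counted? A convention has to be fixed for the answer: barriers are counted from the reactant at its lowest located minimum; unless something else is named they are given in electronic energy, in the gas phase, at ωB97M-V/def2-TZVP//B3LYP-D3(BJ)/def2-SVP. With that convention, the rearrangement has a 35.9 kcal/mol barrier in electronic energy above the reactant at its lowest located minimum at ωB97M-V/def2-TZVP//B3LYP-D3(BJ)/def2-SVP in the gas phase.

The starting point of the count is the next thing to vary. The path that descends from the saddle point ends on the reactant side in a minimum of its own, and from there the same saddle point stands as a 32.3 kcal/mol barrier in electronic energy above the minimum at the reactant end of the path at ωB97M-V/def2-TZVP//B3LYP-D3(BJ)/def2-SVP in the gas phase.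

What do other levels of theory give for unchanged geometries? Set side by side, keeping the structures of the saddle point and of the minima on both sides as B3LYP-D3(BJ)/def2-SVP gave them, the barrier in electronic energy above the reactant at its lowest located minimum in the gas phase is 27.5 kcal/mol at B3LYP-D3(BJ)/def2-SVP, 25.6 kcal/mol at B3LYP-D3(BJ)/def2-TZVP, 37.1 kcal/mol at M06-2X/def2-TZVP, 34.7 kcal/mol at ωB97X-D/def2-TZVP and 35.9 kcal/mol at ωB97M-V/def2-TZVP. Each result can also be stated as a shift against the level that supplied the geometries. For the basis set alone, in electronic energy in the gas phase, the change from B3LYP-D3(BJ)/def2-SVP to B3LYP-D3(BJ)/def2-TZVP//B3LYP-D3(BJ)/def2-SVP lowers the barrier, counted from the reactant at its lowest located minimum, by 1.9 kcal/mol. With another functional, in electronic energy in the gas phase, the change from B3LYP-D3(BJ)/def2-SVP to M06-2X/def2-TZVP//B3LYP-D3(BJ)/def2-SVP raises the barrier, counted from the reactant at its lowest located minimum, by 9.6 kcal/mol. For a third functional, in electronic energy in the gas phase, the change from B3LYP-D3(BJ)/def2-SVP to ωB97X-D/def2-TZVP//B3LYP-D3(BJ)/def2-SVP raises the barrier, counted from the reactant at its lowest located minimum, by 7.2 kcal/mol.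

What remains is the medium, treated by continuum models of two solvents. For the first solvent, going from the gas phase to a conductor-like polarizable continuum model of toluene at B3LYP-D3(BJ)/def2-SVP, in electronic energy, lowers the barrier, counted from the reactant at its lowest located minimum, by 1.1 kcal/mol, and going from the gas phase to the SMD (solvation model based on density) continuum model of toluene at B3LYP-D3(BJ)/def2-SVP, in electronic energy, lowers the barrier, counted from the reactant at its lowest located minimum, by 1.5 kcal/mol. For the second, going from the gas phase to a conductor-like polarizable continuum model of acetonitrile at B3LYP-D3(BJ)/def2-SVP, in electronic energy, lowers the barrier, counted from the reactant at its lowest located minimum, by 2.1 kcal/mol, and going from the gas phase to the SMD (solvation model based on density) continuum model of acetonitrile at B3LYP-D3(BJ)/def2-SVP, in electronic energy, lowers the barrier, counted from the reactant at its lowest located minimum, by 2.3 kcal/mol.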